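`N[C:4](N)=[CH:6]C[O:2][C:9](=O)O`

Notes on one odd-looking step, for later. Reading the drawn reactant outward from the reacting atoms: C4 carries two amino groups and a double bond to C6. C6 carries one hydrogen and a methylene group, and that methylene group leads on to O2. O2 is bonded to C9, and C9 carries a carbonyl oxygen and a hydroxyl group.

The whole step as drawn: `N[C:4](N)=[CH:6]C[O:2][C:9](=O)O>>N[C:4](N)([C:9](=O)O)[C@H:6]1C[O:2]1`.

Compare the two sides atom by atom. In the product C9 sits on C4, with its carbonyl oxygen and hydroxyl group still in place, and C4 keeps both amino groups. So C9-O2 breaks, C9-C4 forms and C6-O2 forms, while C4-C6 drops to a single bond. The product holds a three-membered ring made of C6, the methylene carbon and O2. At the saddle point the reacting atoms C4, C6, O2 and C9 form a ring of four atoms.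

Open questions: how high is that saddle point above the reactant end, what separates the two ends of the path, and how far do those numbers differ from level to level?

The saddle point and the minima on both sides were optimised at B3LYP-D3(BJ)/def2-SVP, in the gas phase, and every other level here is a single point on those geometries. For the energies, the level is B3LYP-D3(BJ)/def2-SVP in the gas phase and the energies are given in electronic energy, unless something else is named; a barrier is counted from the minimum at the reactant end of the path.

The calculation gives a barrier in electronic energy above the minimum at the reactant end of the path at B3LYP-D3(BJ)/def2-SVP in the gas phase that comes to 92.5 kcal/mol. The two ends of the same step are separated by a reaction energy in electronic energy between the minima at the two ends of the path at B3LYP-D3(BJ)/def2-SVP in the gas phase that comes to 34.1 kcal/mol.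

Next, the level with the dispersion term taken off. The optimised structures stay in place, and this step has a barrier in electronic energy above the minimum at the reactant end of the path at B3LYP/def2-SVP//B3LYP-D3(BJ)/def2-SVP in the gas phase that comes to 94.0 kcal/mol. Its two ends are separated by a reaction energy in electronic energy between the minima at the two ends of the path at B3LYP/def2-SVP//B3LYP-D3(BJ)/def2-SVP in the gas phase that comes to 35.3 kcal/mol. At B3LYP-D3(BJ)/def2-SVP, in electronic energy, the D3(BJ) dispersion term lowers the barrier, counted from the minimum at the reactant end of the path, by 1.5 kcal/mol.

Two levels remain, each with another functional and another basis set.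

The first of the pair has a barrier in electronic energy above the minimum at the reactant end of the path at M06-2X/def2-TZVP//B3LYP-D3(BJ)/def2-SVP in the gas phase that comes to 94.5 kcal/mol. For the two ends it has a reaction energy in electronic energy between the minima at the two ends of the path at M06-2X/def2-TZVP//B3LYP-D3(BJ)/def2-SVP in the gas phase that comes to 28.2 kcal/mol. Going from B3LYP-D3(BJ)/def2-SVP to M06-2X/def2-TZVP//B3LYP-D3(BJ)/def2-SVP, in electronic energy in the gas phase, raises the barrier, counted from the minimum at the reactant end of the path, by 2.0 kcal/mol.

The last of the pair has a barrier in electronic energy above the minimum at the reactant end of the path at ωB97M-V/def2-TZVP//B3LYP-D3(BJ)/def2-SVP in the gas phase that comes to 90.6 kcal/mol. For the two ends it has a reaction energy in electronic energy between the minima at the two ends of the path at ωB97M-V/def2-TZVP//B3LYP-D3(BJ)/def2-SVP in the gas phase that comes to 28.4 kcal/mol. Going from B3LYP-D3(BJ)/def2-SVP to ωB97M-V/def2-TZVP//B3LYP-D3(BJ)/def2-SVP, in electronic energy in the gas phase, lowers the barrier, counted from the minimum at the reactant end of the path, by 1.9 kcal/mol.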